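`COC(=O)c1ccc([C:3]2=[CH:6][O:5][C:8]2(C)C)cc1>>COC(=O)c1ccc([C:3]([CH:6]=[O:5])=[C:8](C)C)cc1`

`C[C:8]1(C)[O:5][CH:6]=[C:3]1C(=O)C(F)(F)F>>C[C:8](C)=[C:3](C(=O)C(F)(F)F)[CH:6]=[O:5]`

Read from left to right, both reactions drawn here are of one class: each is a four-electron ring opening of a 2H-oxete.

The 4-(methoxycarbonyl)phenyl member and the trifluoroacetyl member share one ring and one set of bond changes. Each reactant holds a four-membered ring of three carbons and one oxygen. Around that ring the atoms run C3, C6, O5, C8 and back to C3. C3 and C6 are joined by the ring's double bond, C6 carries one hydrogen, and C8 carries two methyl groups.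

As drawn, O5-C8 breaks. Atoms that were unbonded stay unbonded. O5-C6 rises to a double bond, C3-C8 rises to a double bond, and C6-C3 drops to a single bond.

The one group that is changed is bonded directly to C3, a reacting atom that stands one bond away from C8, the carbon that parts from O5. In the 4-(methoxycarbonyl)phenyl member, C3 is attached to a benzene ring, and a methyl ester stands at the opposite position of that ring. In the trifluoroacetyl member, C3 is attached to a ketone carbonyl carbon, which carries a trifluoromethyl group.

Each product is an open-chain aldehyde. The aldehyde group, made up of C6 and O5, stands on C3, which keeps the varied group and is doubly bonded to C8.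

Electronic energy and the gas phase hold for every barrier here; two barriers that lie 1.0 kcal/mol or less apart count as too close to call; one set of geometries, from B3LYP-D3(BJ)/def2-SVP, serves both levels; either member's barrier starts from the reactant at its lowest located minimum.

The barriers at B3LYP-D3(BJ)/def2-SVP are 24.0 kcal/mol for the 4-(methoxycarbonyl)phenyl member and 18.9 kcal/mol for the trifluoroacetyl member, a gap of 5.1 kcal/mol with the trifluoroacetyl member as the lower.

The 4-(methoxycarbonyl)phenyl member comes to a barrier of 22.2 kcal/mol at B3LYP-D3(BJ)/def2-TZVP, the trifluoroacetyl member to one of 17.4 kcal/mol: the trifluoroacetyl member has the lower one, by 4.8 kcal/mol.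

The barriers move by -1.8 kcal/mol for the 4-(methoxycarbonyl)phenyl member and by -1.5 kcal/mol for the trifluoroacetyl member between B3LYP-D3(BJ)/def2-SVP and B3LYP-D3(BJ)/def2-TZVP; the gap, the trifluoroacetyl member's barrier less the 4-(methoxycarbonyl)phenyl member's, goes from -5.1 kcal/mol to -4.8 kcal/mol: a move of 0.3 kcal/mol.

Among 368 counted pairs that 264 reactions of the class form, 1.8 kcal/mol is the median size of a barrier's move and 0.3 kcal/mol that of a gap's; eight of ten gaps move by 0.6 kcal/mol or less; the order that is called at B3LYP-D3(BJ)/def2-SVP, in 296 pairs, stands at B3LYP-D3(BJ)/def2-TZVP in 291, is turned round in none and is too close to call in 5; this pair is among those counted.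

When a further pair of the class is taken up, the estimate of the gap at B3LYP-D3(BJ)/def2-TZVP is the gap at B3LYP-D3(BJ)/def2-SVP, to within 0.6 kcal/mol in eight cases of ten; a single barrier is another matter: its median move, 1.8 kcal/mol, is at least twice the gap's, 0.3 kcal/mol; these numbers are on the change of level alone, not on how true either level is.

This pair's own move of the gap, 0.3 kcal/mol, lies within the 0.6 kcal/mol of eight in ten; and the order stands: the lower barrier is the trifluoroacetyl member's at B3LYP-D3(BJ)/def2-SVP and at B3LYP-D3(BJ)/def2-TZVP.

How often such an estimate holds was counted on some computed cases of the class; for further cases it may hold less often.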